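Let us begin with what the forecaster could see, and what not. It had the two drawn structures, the list of bonds that change, the method and the medium. It had no number from the calculation. You can put yourself in the same seat: here is the step, `C=[C:4]=[C:7](C)[CH2:8][C:3](N)=O>>C=[C:4]([C:3](N)=O)[C:7](C)=[CH2:8]`.

What do the drawings tell you? In the reactant `C=[C:4]=[C:7](C)[CH2:8][C:3](N)=O` the amide carbon C3 is bonded to the methylene carbon C8, and C8 is bonded to C7, which bears a methyl group and is one end of an allene. C4 is the middle carbon of that allene. In the product `[CH2:8]=[C:7](C)[C:4](=C)[C:3](N)=O` the amide carbon is bonded to C4. So C3-C8 breaks and C3-C4 forms. Between the same two drawings C4-C7 drops to a single bond, and C7-C8 rises to a double bond. How many atoms take part? Four: C3, C4, C7 and C8, and they make a ring of four at the saddle point.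

Now the forecast. The forecaster reasoned that one migrating carbon would have to bridge both ends of the three-carbon unit in a tight four-membered arrangement. It thought that the carbonyl group on the migrating carbon should ease such a shift. It also argued, mistakenly, that the breaking bond would be an ordinary carbon-carbon single bond with nothing to weaken it (the bond is in fact allylic, which weakens it), so it expected a demanding barrier all the same. The forecaster judged that a four-centre migration should be rather synchronous, so it expected a central transition state. It expected both distances to the migrating carbon to be stretched, and it expected the forming bond to be the longer of the two.

What does the saddle point look like? The calculation gives C3-C8 at 2.04 Å and C3-C4 at 1.97 Å at the transition state. Set the two side by side: C3-C4 at the transition state, 1.97 Å, is shorter than C3-C8, 2.04 Å.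

How far has each bond changed there? A word on terms: by bond order is meant the Wiberg bond order in the IAO basis, by charge the IAO charge, at B3LYP-D3(BJ)/def2-SVP on the data set's geometries. For the two bonds to the amide carbon the calculation gives a bond order of 0.45 for C3-C8 at the transition state and a bond order of 0.46 for C3-C4. On the shares of change: C3-C8 has made 53% of its change in bond order, and C3-C4 has made 49% of its change in bond order. C3-C8 and C3-C4 are about equally far along at the transition state. And the carbon skeleton beneath? There the calculation gives a bond order of 1.54 for C4-C7 at the transition state and a bond order of 1.28 for C7-C8. For the amide carbon and the methylene carbon the calculation gives a charge of 0.40 e on C3 and a charge of -0.32 e on C8.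

How high is the barrier? One convention is needed for that question: energies are given in electronic energy at B3LYP-D3/TZVP in the gas phase, unless something else is named, and a barrier is counted from the reactant as the data set optimised it on its own. The RGD1 data set reports no path followed from this saddle point at a DFT level; it assigned the saddle point to this reaction with a trained classifier; the energies, at B3LYP-D3/TZVP, are the set's own, and the bond orders and charges are ours, at B3LYP-D3(BJ)/def2-SVP on the set's geometries. The data set lists this step in the opposite direction: the side told here as the reactant is the one that it lists as the product, and the barrier told here is counted from the data set's own energies of the saddle point and of that side. The calculation gives a 71.3 kcal/mol barrier in electronic energy at B3LYP-D3/TZVP in the gas phase (above the reactant as the data set optimised it on its own). Between the two sides it gives a reaction energy in electronic energy at B3LYP-D3/TZVP in the gas phase (between the molecules of the two sides, each as the data set optimised it on its own) that comes to -10.2 kcal/mol. For the back reaction it gives a reverse barrier of 81.5 kcal/mol in electronic energy at B3LYP-D3/TZVP in the gas phase (above the product as the data set optimised it on its own).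

Now take the items one at a time. On the position of the transition state: the blind forecast that the transition state would be central holds: the transition state is central. On the breaking bond: the blind forecast of 2.05 Å for C3-C8 at the transition state came out 0.01 Å too long, which counts as a hit. On the forming bond: the forecast of 2.20 Å for C3-C4 came out 0.23 Å too long. On the barrier: the blind forecast of 36.0 kcal/mol for the barrier in electronic energy at B3LYP-D3/TZVP in the gas phase (above the reactant as the data set optimised it on its own) came out 35.3 kcal/mol too low.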